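In the alkene `CC(C)(C)O/[CH:6]=[CH:8]/C`, C6 carries a tert-butoxy group through its oxygen, and C8 carries a methyl group; each of the two carbons also bears one hydrogen. In nitrous oxide, `[N-:3]=[N+:7]=[O:1]`, O1 and N3 are the two ends of the chain and N7 is its centre. The reaction as drawn is `[N-:3]=[N+:7]=[O:1].CC(C)(C)O/[CH:6]=[CH:8]/C>>CC(C)(C)O[C@H:6]1[N:3]=[N:7][O:1][C@@H:8]1C`.

The step drawn here, read from left to right, is a 1,3-dipolar cycloaddition of nitrous oxide to an alkene.

The oxygen end O1 bonds to C8, the carbon with the methyl group, and the nitrogen end N3 bonds to C6, the carbon with the tert-butoxy group. Two bonds form, O1-C8 and N3-C6. C8-C6 drops to a single bond, and O1-N7 drops to a single bond. At the saddle point the reacting atoms form a ring of five atoms. That saddle point and the minima on both sides were optimised at B3LYP-D3(BJ)/def2-SVP, and every other level is a single point on those geometries. How high is the saddle point at each level? What energy separates the two sides of the step, and how far does the barrier differ from level to level?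

Here the level is B3LYP-D3(BJ)/def2-SVP in the gas phase, energies are told in electronic energy and a barrier is measured from the separated molecules, save where something else is named. For the level of the geometries, the calculation arrives at a barrier of 24.0 kcal/mol above the separated molecules, in electronic energy at B3LYP-D3(BJ)/def2-SVP in the gas phase. The first single-point level returns a barrier of 28.4 kcal/mol above the separated molecules, in electronic energy at M06-2X/6-311+G(d,p)//B3LYP-D3(BJ)/def2-SVP in the gas phase. The second single-point level yields a barrier of 29.2 kcal/mol above the separated molecules, in electronic energy at ωB97X-D/def2-SVP//B3LYP-D3(BJ)/def2-SVP in the gas phase.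

Now the two sides of the step. The level of the geometries places them at a reaction energy of -8.8 kcal/mol between the separate, relaxed molecules of the two sides, in electronic energy at B3LYP-D3(BJ)/def2-SVP in the gas phase. The first single-point level brings a reaction energy of -15.3 kcal/mol between the separate, relaxed molecules of the two sides, in electronic energy at M06-2X/6-311+G(d,p)//B3LYP-D3(BJ)/def2-SVP in the gas phase. The second single-point level gives a reaction energy of -12.9 kcal/mol between the separate, relaxed molecules of the two sides, in electronic energy at ωB97X-D/def2-SVP//B3LYP-D3(BJ)/def2-SVP in the gas phase.

The barriers can now be set against the level of the geometries, one level at a time. For the first of the two single-point levels, from B3LYP-D3(BJ)/def2-SVP to M06-2X/6-311+G(d,p)//B3LYP-D3(BJ)/def2-SVP the barrier, counted from the separated molecules, rises by 4.4 kcal/mol; both barriers are in electronic energy in the gas phase. For the second, from B3LYP-D3(BJ)/def2-SVP to ωB97X-D/def2-SVP//B3LYP-D3(BJ)/def2-SVP the barrier, counted from the separated molecules, rises by 5.2 kcal/mol; both barriers are in electronic energy in the gas phase.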